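The forecaster could see the structures, the bonds that change, the level and the medium, and it could see no number of the calculation. The reaction as drawn is `COC(=O)[c:1]1c(=O)o[cH:8][cH:2][cH:4]1.C[C:9](C=O)=[CH2:3]>>COC(=O)[C@:1]12C(=O)O[C@H:8]([CH:2]=[CH:4]1)[CH2:3][C@:9]2(C)C=O`. As drawn, from left to right, this step is a Diels-Alder reaction of a 2-pyrone with an alkene. Partner A is `COC(=O)[c:1]1[cH:4][cH:2][cH:8]oc1=O`, which bears C1, C2, C4 and C8, and partner B is `[CH2:3]=[C:9](C)C=O`, which bears C3 and C9.

What do the drawings settle? Two bonds form, C1-C9 and C8-C3. C4-C2 rises to a double bond, while C1-C4, C2-C8 and C9-C3 each drop to a single bond. C1 carries the ester group and stands next to the lactone carbonyl. C8 is joined to the ring oxygen. C9 bears the methyl and aldehyde groups, and C3 is the methylene end of the alkene.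

How unequal should the two new bonds be? The forecaster mistakenly reasoned that the lone pair of the ring oxygen made C8 the more nucleophilic end of the ring; in fact that lone pair enriches C2 and C1, and C8 is the electrophilic end. It reasoned that the aldehyde group made C3 the electrophilic end of the alkene. The forecaster expected C8-C3 to lead for that reason. The forecaster expected C1-C9 to be delayed by a poor electronic match and by the joining of two carbons that each become quaternary. It pictured a strongly asynchronous transition state with C1-C9 only beginning to form.

Where should the transition state lie, and how much should it cost? The forecaster thought that one bond would have come a good way and that the ring would keep much of its reactant character; it concluded that the position would be central. The forecaster expected the ring to pay for lost stabilisation. It expected a mediocre frontier orbital match between two electron-poor partners, and it expected the contact of the two quaternary carbons to cost energy. The forecaster judged the barrier from these three costs.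

What do the separate partners show? The gap from the HOMO of partner A to the LUMO of partner B at B3LYP-D3(BJ)/def2-SVP, 5.1 eV, is larger than the gap from the HOMO of partner B to the LUMO of partner A at B3LYP-D3(BJ)/def2-SVP, 4.6 eV.

What are the distances at the saddle point? The optimised structure has C1-C9 at 2.70 Å at the transition state. The forecast of 2.75 Å for C1-C9 came out 0.05 Å too long, which counts as a hit. The second new bond comes out with C8-C3 at 1.94 Å. The forecast of 2.05 Å for C8-C3 came out 0.11 Å too long, which counts as a hit. The finished ring carries C1-C9 at 1.60 Å at the product end of the path and C8-C3 at 1.53 Å.

How far has each bond come? The bond orders are of Wiberg's kind, in the IAO basis and the charges are IAO charges, at B3LYP-D3(BJ)/def2-SVP. Inside the ring the calculation has a bond order of 1.48 for C4-C2 at the transition state, a bond order of 1.36 for C1-C4 and a bond order of 1.26 for C2-C8. The alkene of partner B stands with a bond order of 1.37 for C9-C3. The bond order of C1-C9 at the transition state, 0.17, is smaller than that of C8-C3, 0.52. C1-C9 stands at 19% of its change in bond order at the transition state, and C8-C3 stands at 52% of its change in bond order. The two forming bonds have made 36% of their change in bond order on average. The blind forecast that the transition state would be central does not hold: this is an early transition state.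

What remains is the energy. Energies are given in electronic energy at ωB97M-V/def2-TZVP//B3LYP-D3(BJ)/def2-SVP in the gas phase, unless something else is named, and a barrier is counted from the separated molecules. The whole step comes with a reaction energy in electronic energy between the separate, relaxed molecules of the two sides at ωB97M-V/def2-TZVP//B3LYP-D3(BJ)/def2-SVP in the gas phase that comes to -26.2 kcal/mol.

Does the medium change the climb? Going from the gas phase to the SMD (solvation model based on density) continuum model of acetonitrile at B3LYP-D3(BJ)/def2-SVP, in electronic energy, moves the barrier, counted from the separated molecules, by 0.4 kcal/mol, which counts as about the same. Going from the gas phase to the SMD (solvation model based on density) continuum model of toluene at B3LYP-D3(BJ)/def2-SVP, in electronic energy, moves the barrier, counted from the separated molecules, by 0.3 kcal/mol, which counts as about the same.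

How high is the climb across the functionals? In the calculation, on the geometries optimised at B3LYP-D3(BJ)/def2-SVP, the saddle point's and those of the minima on both sides, the barrier in electronic energy above the separated molecules in the gas phase comes to 10.7 kcal/mol at B3LYP-D3(BJ)/def2-SVP, 13.8 kcal/mol at M06-2X/6-311+G(d,p), 13.0 kcal/mol at PBE0-D3(BJ)/def2-TZVP, 14.2 kcal/mol at ωB97X-D/def2-SVP and 17.3 kcal/mol at ωB97M-V/def2-TZVP. The blind forecast of 22.0 kcal/mol for the barrier in electronic energy above the separated molecules at ωB97M-V/def2-TZVP//B3LYP-D3(BJ)/def2-SVP in the gas phase came out 4.7 kcal/mol too high.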